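Groups on the reacting atoms, as drawn in `CO/[CH:9]=[CH:3]/[CH:2]=[CH:6]/C.FC(F)[CH:8]=[O:5]>>CO[C@H:9]1[CH:3]=[CH:2][C@@H:6](C)[C@@H:8](C(F)F)[O:5]1`: a methoxy group on C9 and a methyl group on C6, the two ends of the diene chain, and a difluoromethyl group on C8, the carbonyl carbon, whose oxygen is O5. C3 and C2 sit between those ends and each carry one hydrogen. Reading left to right, two bonds form, C6-C8 and C9-O5. C3-C9 and C6-C2 each drop to a single bond, C2-C3 rises to a double bond, and C8-O5 drops to a single bond. The product is a six-membered ring of O5, C9, C3, C2, C6 and C8, with all three groups still on their carbons. The step drawn here, read from left to right, is a hetero-Diels-Alder reaction of a diene with a heterodienophile.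

At the saddle point the reacting atoms form a ring of six atoms, and the shape is endo, with the difluoromethyl group as the reference group. Note for later: the saddle point and the minima on both sides were optimised at B3LYP-D3(BJ)/def2-SVP, and every other level here is a single point on those geometries.

Open points. How high is the barrier at the geometry's own level? What does going to each other level do to it? What reaction energy does each level give?

Convention for these notes: unless something else is named, barriers are counted from the separated molecules and given in electronic energy, in the gas phase, at B3LYP-D3(BJ)/def2-SVP.

Shifts first, one functional name after another, opening with the swap of basis set under the same name. With B3LYP-D3(BJ)/def2-SVP as the reference, B3LYP-D3(BJ)/6-31G(d)//B3LYP-D3(BJ)/def2-SVP moves the barrier, counted from the separated molecules, by no more than 0.2 kcal/mol, in electronic energy in the gas phase: the two values count as about the same. Now a new functional name and a new basis set in one move: with B3LYP-D3(BJ)/def2-SVP as the reference, PBE0-D3(BJ)/def2-TZVP//B3LYP-D3(BJ)/def2-SVP gives a barrier, counted from the separated molecules, that is 1.8 kcal/mol higher, in electronic energy in the gas phase. The third functional name comes with two basis sets, so two shifts remain. With B3LYP-D3(BJ)/def2-SVP as the reference, ωB97X-D/6-311+G(d,p)//B3LYP-D3(BJ)/def2-SVP gives a barrier, counted from the separated molecules, that is 5.0 kcal/mol higher, in electronic energy in the gas phase. For its other basis set, with B3LYP-D3(BJ)/def2-SVP as the reference, ωB97X-D/def2-TZVP//B3LYP-D3(BJ)/def2-SVP gives a barrier, counted from the separated molecules, that is 7.3 kcal/mol higher, in electronic energy in the gas phase.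

Now the barriers themselves, in the same order, starting from the reference. The calculation gives a barrier of 7.1 kcal/mol in electronic energy above the separated molecules at B3LYP-D3(BJ)/def2-SVP in the gas phase. The basis set swap comes out as a barrier of 6.9 kcal/mol in electronic energy above the separated molecules at B3LYP-D3(BJ)/6-31G(d)//B3LYP-D3(BJ)/def2-SVP in the gas phase. Second in the list stands a barrier of 8.9 kcal/mol in electronic energy above the separated molecules at PBE0-D3(BJ)/def2-TZVP//B3LYP-D3(BJ)/def2-SVP in the gas phase. Then comes a barrier of 12.1 kcal/mol in electronic energy above the separated molecules at ωB97X-D/6-311+G(d,p)//B3LYP-D3(BJ)/def2-SVP in the gas phase. The list closes with a barrier of 14.4 kcal/mol in electronic energy above the separated molecules at ωB97X-D/def2-TZVP//B3LYP-D3(BJ)/def2-SVP in the gas phase.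

Now the far end of the path, with the ring closed, in the same order again. The reference level has a reaction energy of -33.9 kcal/mol in electronic energy between the separate, relaxed molecules of the two sides at B3LYP-D3(BJ)/def2-SVP in the gas phase. Its basis set swap has a reaction energy of -34.0 kcal/mol in electronic energy between the separate, relaxed molecules of the two sides at B3LYP-D3(BJ)/6-31G(d)//B3LYP-D3(BJ)/def2-SVP in the gas phase. Then comes a reaction energy of -33.8 kcal/mol in electronic energy between the separate, relaxed molecules of the two sides at PBE0-D3(BJ)/def2-TZVP//B3LYP-D3(BJ)/def2-SVP in the gas phase. The third functional name brings a reaction energy of -33.0 kcal/mol in electronic energy between the separate, relaxed molecules of the two sides at ωB97X-D/6-311+G(d,p)//B3LYP-D3(BJ)/def2-SVP in the gas phase. Its other basis set brings a reaction energy of -30.6 kcal/mol in electronic energy between the separate, relaxed molecules of the two sides at ωB97X-D/def2-TZVP//B3LYP-D3(BJ)/def2-SVP in the gas phase.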